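Here is the problem as it is set. Take the reaction `CC(C)[CH2:3][CH2:9][NH2:6]>>[NH2+:6]=[CH-:9].CC(C)[CH3:3]`, in which one molecule, `CC(C)[CH2:3][CH2:9][NH2:6]`, gives two. You are asked how high the barrier is, and which of the two bonds to the shifting hydrogen, C9-H9 or C3-H9, is further along at the transition state. For the convention, energies are given in electronic energy at B3LYP-D3/TZVP in the gas phase, unless something else is named, and a barrier is counted from the reactant as the data set optimised it on its own. The energies are the RGD1 data set's own, at B3LYP-D3/TZVP; the set assigned the saddle point to this reaction with a trained classifier and reports no path followed from it at a DFT level; bond orders and charges are ours, at B3LYP-D3(BJ)/def2-SVP on the data set's geometries.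

Now the solution, and you begin with the drawing. What does C9 carry in the reactant? It carries the amino nitrogen N6, the methylene carbon C3, the hydrogen H9 and one further hydrogen. What does it carry in the product? Only N6 and that one further hydrogen. So two bonds at C9 go: C9-H9 breaks and C9-C3 breaks. H9 is found on the neighbouring carbon in the product, where C3-H9 forms, and C3 is then a methyl carbon of the hydrocarbon product `CC(C)[CH3:3]`. The other product, `[CH-:9]=[NH2+:6]`, is drawn with a positive formal charge on N6 and a negative one on C9. Which atoms make up the reacting ring? C9, C3 and H9, a ring of three atoms, with H9 held between the two carbons.

What would you guess from this alone? The forecaster reasoned that the reactant gives up a carbon-carbon bond and a bond to hydrogen, and that it receives back only one bond to hydrogen and a two-coordinate carbon. It thought that the lone pair on N6 should help by donating into C9, and that the isopropyl group would do little. On those reasons it expected a barrier above the usual range of polar steps. The forecaster pictured H9 as largely handed over to C3 at the saddle point, and it expected the carbon-carbon bond to be stretched beyond a normal single bond but still holding.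

How high is the climb? The calculation gives a barrier of 96.6 kcal/mol in electronic energy at B3LYP-D3/TZVP in the gas phase (above the reactant as the data set optimised it on its own). On the height of the climb, the blind forecast of 95.0 kcal/mol for the barrier in electronic energy at B3LYP-D3/TZVP in the gas phase (above the reactant as the data set optimised it on its own) came out 1.6 kcal/mol too low, which counts as a hit. For the two sides set against each other the calculation gives a reaction energy of 52.7 kcal/mol in electronic energy at B3LYP-D3/TZVP in the gas phase (between the molecules of the two sides, each as the data set optimised it on its own). For the back reaction it gives a reverse barrier of 43.9 kcal/mol in electronic energy at B3LYP-D3/TZVP in the gas phase (above the separate products, each as the data set optimised it on its own).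

What does the three-membered ring look like? The calculated saddle point has C3-H9 at 1.27 Å and C9-H9 at 1.30 Å and C9-C3 at 1.97 Å at the transition state. On the new bond to hydrogen, the forecast of 1.45 Å for C3-H9 came out 0.18 Å too long. On the carbon-carbon distance, the forecast of 2.10 Å for C9-C3 came out 0.13 Å too long, which counts as a hit.

Lengths alone do not tell you how far a bond has changed, so you turn to bond orders. A word on what they are: the charges are IAO charges and the bond orders are of Wiberg's kind, in the IAO basis, at B3LYP-D3(BJ)/def2-SVP on the data set's geometries. For the two bonds to H9 the calculation gives a C9-H9 bond order of 0.47 at the transition state and a C3-H9 bond order of 0.46. On how far each has come: C9-H9 stands at 50% of its change in bond order, and C3-H9 stands at 48% of its change in bond order. So H9 is about midway, short of the forecaster's picture of it as largely handed over to C3. And the carbon-carbon bond? There, C9-C3 stands at 55% of its change in bond order. What of the bond to nitrogen, which is drawn double in the product? The calculation gives a C9-N6 bond order of 1.26 at the transition state. As to where the saddle point stands between the two sides, the transition state is central, and the calculation gives a synchronicity of 0.96 at the transition state.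

Answer: a barrier of 96.6 kcal/mol in electronic energy at B3LYP-D3/TZVP in the gas phase (above the reactant as the data set optimised it on its own); C9-H9 and C3-H9 equally far along at the transition state.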